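Start with the groups that sit on and next to the reacting atoms, and keep the drawing in front of you: `[CH:3]#[N+:4][NH-:8].C[C:6](C#N)=[CH2:9]>>C[C@:6]1(C#N)[CH:3]=[N:4][NH:8][CH2:9]1`. The step drawn here, read from left to right, is a 1,3-dipolar cycloaddition of a nitrile imine to an alkene.

What is the nitrile imine here? It is `[CH:3]#[N+:4][NH-:8]`, a chain of three heavy atoms. C3 is a terminal carbon bearing one hydrogen, tied by a triple bond to N4. N4 stands in the middle, carries the formal positive charge and bears no hydrogen. N8 carries the formal negative charge and bears one hydrogen. Hydrogen is all that stands at either end of this chain.

And the alkene? It is `[CH2:9]=[C:6](C)C#N`, with its double bond between C6 and C9. C9 is a methylene end with two hydrogens. C6 carries both substituents, a methyl group and a cyano group. So the two ends of the alkene differ as drawn, and so do the two ends of the nitrile imine.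

Which atom meets which? The drawing answers that. The C3-C6 bond forms between the hydrogen-bearing carbon and the substituted alkene carbon, and the N8-C9 bond forms between the nitrogen end and the methylene end. The C6-C9 bond drops to a single bond. C3-N4 is drawn triple on the left and double on the right. At the saddle point, the reacting atoms form a ring of five atoms.

What is new in the product, `C[C@:6]1(C#N)[CH:3]=[N:4][NH:8][CH2:9]1`? It holds a ring of five atoms: C3, N4, N8, C9 and C6. C6 now bears four carbon neighbours, namely the methyl carbon, the cyano carbon, C3 and C9, and the drawing gives it one configuration. C3 keeps its hydrogen, N8 keeps its hydrogen, and the formal charges are gone.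

Counted from the separated molecules; in this class two molecules meet at the saddle point; all at B3LYP-D3(BJ)/def2-SVP, geometries and harmonic frequencies too, as ideal gases at 298.15 K and 1 atm each. Added here are the changes in zero-point energy and thermal enthalpy and the entropy term, which is minus the temperature times the change in entropy. In electronic energy 4.6 kcal/mol, in free energy 17.7 kcal/mol: this reaction's correction comes to +13.1 kcal/mol. Two molecules become one unit at the saddle point, so free motion turns into vibration: the entropy term alone comes to +12.3 kcal/mol. 176 reactions counted for the class: a median correction of +13.2 kcal/mol, four in five between +12.5 kcal/mol and +14.3 kcal/mol; here it lies inside that range. Among these reactions a correction of +13.2 kcal/mol brought the electronic barrier to the one in free energy, within a margin of 1.1 kcal/mol, in at least four cases in five. For this reaction the sum is 17.8 kcal/mol, the computed barrier 17.7 kcal/mol: a gap of 0.1 kcal/mol, inside the margin.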